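On seeing `c1c(cccc1)Cn1c2c(nc1)c(n[c:7](n2)[Cl:2])C(OCC)=C.[c:8]1(ccc(F)cc1)[O-:3]>>c1n(Cc2ccccc2)c2c(n1)c(n[c:7](n2)[O:3][c:8]1ccc(F)cc1)C(OCC)=C.[Cl-:2]`, the forecaster thought C7 would be strongly electron-poor. The drawing shows an attack by an anionic nucleophile on a halogen-bearing aromatic carbon. What can be read off the drawing alone? C7 bears Cl2 and stands between two ring nitrogens. O3 carries the negative charge in the reactant and is bonded to C8. In the product the negative charge sits on the chloride. As drawn, C7-O3 forms and C7-Cl2 breaks.

The forecaster reasoned that both ring nitrogens beside C7 would take up negative charge when the ring accepted the incoming pair. It reasoned that the para fluorine would weaken the 4-fluorophenoxide only slightly. The forecaster judged chloride to be a good leaving group. It mistook the 4-fluorophenoxide and chloride for anions of comparable stability, though chloride is clearly the more stable, and reasoned from that mistake that the transition state should be fairly central. The forecaster expected C7-O3 to be partly formed at the saddle point and C7-Cl2 to be moderately stretched. It reasoned that the two ring nitrogens and the departing chloride would repay only part of what the attack would cost the ring.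

Three things have to be known: the height of the barrier and the lengths of C7-O3 and C7-Cl2 in the transition state. Where do the numbers come from? The neural network potential OrbMol v2 supplied the energies and structures. Numbers mean gas-phase electronic energy, measured from the complex of both partners, unless noted.

How high, then, is the barrier? The calculation arrives at a barrier that comes to 13.0 kcal/mol. The blind guess of 13.0 kcal/mol for the barrier proved right to the printed digit. What separates the two sides of the step? Next comes a reaction energy that comes to -27.0 kcal/mol from the first minimum to the last, with the products still together as one complex. The path was traced from one starting conformer.

Before the distances, the bonds themselves need a measure. Wiberg bond orders and charges were taken from GFN2-xTB. What has to be asked at the transition state is how much bonding each changing pair carries. The saddle point has a bond order of 0.53 for C7-O3 at the saddle point and a bond order of 0.88 for C7-Cl2. Beside them stands a bond order of 1.20 for C8-O3. Has charge moved between the partners? The 4-fluorophenoxide has given up charge at the saddle point, and the substrate has taken up charge at the transition state.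

The question left open is one of distance. Take the bond that forms. The optimised saddle point has C7-O3 at 1.75 Å at the saddle point. The guess of 1.85 Å for C7-O3 came out 0.10 Å too long. In the product the same atoms stand at a C7-O3 distance of 1.35 Å at the path's product end. What of the bond that breaks? In the reactant the calculation shows C7-Cl2 of length 1.75 Å at the path's start. The transition state has C7-Cl2 of length 1.80 Å at the saddle. The guess of 2.02 Å for C7-Cl2 proved 0.22 Å too long. The potential mimics ωB97M-V with def2-TZVPD. To match DFT on steps of this kind, the energy of the saddle point was lowered by three tenths of a kcal/mol.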